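The bonds to be made and broken, by atom label, can be read off the drawing: `C[n:3]1[n:9][n:1][c:7](CC2OCCO2)[n:2]1>>C[N-:3][N+:2]#[C:7]CC1OCCO1.[N:9]#[N:1]`. The step drawn here, read from left to right, is a loss of dinitrogen from a 2,5-disubstituted tetrazole to a nitrile imine. Two bonds break, C7-N1 and N3-N9. No bond forms between atoms that started apart. Two bonds stay in place and gain bond order, C7-N2 and N9-N1. The reactant carries two rings. One is the tetrazole, with five atoms: four nitrogens and one carbon. Walk round it and the atoms run N3, N9, N1, C7, N2 and back to N3. Every atom of that ring takes part in the step. N3 carries a methyl group, and C7 carries a methylene, the link to the second ring. That second ring also has five atoms, three carbons and two oxygens, and the methylene is attached to the carbon between the two oxygens. This ring and its link have no bond that changes as drawn. N9, N1 and N2 carry no substituent. N2 is the ring nitrogen between C7 and N3, and it keeps both of those neighbours. Cutting C7-N1 and N3-N9 takes N9 and N1 out of the ring as one unit, dinitrogen, `[N:9]#[N:1]`, with N9-N1 drawn as a triple bond. What remains is the open chain `C[N-:3][N+:2]#[C:7]CC1OCCO1`: the tetrazole ring is gone, C7-N2 is drawn as a triple bond, N2 bears a formal positive charge, N3 bears a formal negative charge beside its methyl group, and C7 keeps its methylene. Geometries from B3LYP-D3(BJ)/def2-SVP; on them electronic energies in the gas phase, barriers from the reactant at its lowest located minimum. 48.8 kcal/mol at M06-2X/def2-TZVP, 49.7 kcal/mol at ωB97M-V/def2-TZVP: this step's barrier moves by +0.9 kcal/mol between the two. Its class, 171 steps computed alike, has a median of +1.3 kcal/mol for that change, with eight of ten from +0.7 kcal/mol to +1.8 kcal/mol: this step lies inside that span. What to allow for on a next step of this class computed alike: 0.6 kcal/mol around the barrier at M06-2X/def2-TZVP with the class's median added, as in eight of ten or more of these steps. For this step the sum is 50.1 kcal/mol and the barrier at ωB97M-V/def2-TZVP 49.7 kcal/mol: 0.4 kcal/mol apart, within the allowance; taken as it is, the barrier at M06-2X/def2-TZVP misses that at ωB97M-V/def2-TZVP by 0.9 kcal/mol; this step is itself among the 171 steps counted.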